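The forecaster could see the two drawn molecules, the list of bonds that change, and the method to be used. It could see no energy, no distance and no bond order. As to names, partner A is `[H]/N=[C-:9]/[NH+:5]=[N:2]\C`, which bears N2, N5 and C9, and partner B is `C[CH:6](C)C`, which bears C6 and H6. In partner A the carbon C9 carries a formal negative charge and N5 a formal positive one, and N5 is drawn with a double bond to N2, which bears a methyl group. In partner B the carbon C6 carries three methyl groups and the single hydrogen H6.

What has to happen can be read from the drawings. C6-H6 breaks, N2-H6 forms, and C6-C9 forms, giving `[H]/N=C(/NNC)C(C)(C)C`, in which no formal charge remains.

How high did the forecaster put the barrier? The forecaster reasoned that N2 would pull H6 away with its bonding pair. It expected C6 to take on cationic character, which the three methyl groups should steady, and it expected C9 to close onto that carbon. The forecaster thought that splitting an alkane's bond to hydrogen should nevertheless be costly, and that partner A would have to bend and give up delocalization to reach the cyclic arrangement.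

Where did it put the transition state? The forecaster judged that the hydrogen transfer alone should be about even in bond strength, while the whole step should release much energy. It expected the saddle point to lie near the middle of the hydrogen transfer, with C6-H6 stretched and N2-H6 still longer than in the product. The transition state was thought to be central.

Now the optimised saddle point, beginning with the bond that breaks. It starts from a C6-H6 distance of 1.10 Å at the reactant end of the path, and the calculation finds a C6-H6 distance of 1.36 Å at the transition state. On this length, the forecast of 1.36 Å for C6-H6 was exactly right, which counts as a hit.

What of the bond that takes up the hydrogen? The same structure has an N2-H6 distance of 1.31 Å, on the way to an N2-H6 distance of 1.01 Å at the product end of the path. The blind forecast of 1.30 Å for N2-H6 at the transition state was 0.01 Å too short, which counts as a hit.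

The carbon-carbon contact comes next: the saddle point shows a C6-C9 distance of 2.57 Å, and the path ends with a C6-C9 distance of 1.55 Å at the product end of the path. The motion across the saddle point has a single imaginary frequency of 1513i cm-1.

How high is the climb? Here a convention is needed: energies are given in electronic energy at ωB97M-V/def2-TZVP//B3LYP-D3(BJ)/def2-SVP in the gas phase, unless something else is named, and a barrier is counted from the complex of the two partners. Computed in this way, the step has a barrier in electronic energy above the complex of the two partners at ωB97M-V/def2-TZVP//B3LYP-D3(BJ)/def2-SVP in the gas phase that comes to 30.2 kcal/mol. Concerning that height, the blind forecast of 28.0 kcal/mol for the barrier in electronic energy above the complex of the two partners at ωB97M-V/def2-TZVP//B3LYP-D3(BJ)/def2-SVP in the gas phase was 2.2 kcal/mol too low.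

How far have the bonds come at the top? For this question, by bond order is meant the Wiberg bond order in the IAO basis, by charge the IAO charge, at B3LYP-D3(BJ)/def2-SVP. Bond by bond, C6-H6 has made 48% of its change in bond order at the transition state, N2-H6 has made 46% of its change in bond order, and C6-C9 has made 26% of its change in bond order. On average the three forming and breaking bonds stand at 40% of their change in bond order. For the position of the saddle point along the path, the blind forecast that the transition state would be central does not hold: this is an early transition state.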